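Which bonds have to be made, and which double bonds have to give way? The atom labels of the reaction as drawn name them: `CC(=O)[N-:3]/[N+:1](C)=[N:2]/C1CC1.C[CH:8]=[CH2:9]>>CC(=O)[N:3]1[N:1](C)[N:2](C2CC2)[CH2:9][C@@H:8]1C`

The step drawn here, read from left to right, is a 1,3-dipolar cycloaddition of an azimine to an alkene.

N2-C9 forms and N3-C8 forms. N2-N1 drops to a single bond, and C9-C8 drops to a single bond. Two bonds form, and no drawn bond breaks.

What is the azimine? It is an open chain of three nitrogen atoms with N1 in the middle, between N2 and N3. N1 carries a methyl group and the formal positive charge, and it is double-bonded to N2. N3 carries the formal negative charge.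

What sits at the two ends of that chain? N3 bears an acetyl group, attached through its carbonyl carbon. N2 bears a cyclopropyl group, attached through one carbon of that three-membered ring.

What is the alkene? It is propene, with its double bond between C8 and C9. C8 bears the methyl group and one hydrogen, and C9 is the methylene end with two hydrogens.

Which end goes to which carbon? The cyclopropyl-bearing N2 goes to the methylene end C9, and the acetyl-bearing N3 goes to the methyl-bearing C8. The transition state of this step has the endo shape.

What is new in the product? It holds a saturated five-membered ring and carries no formal charges. C8 is now a stereocentre, drawn with a defined configuration.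

On geometries from B3LYP-D3(BJ)/def2-SVP throughout: electronic energies in the gas phase, with barriers from the separated molecules.

Between B3LYP-D3(BJ)/def2-SVP and ωB97M-V/def2-TZVP this step's barrier moves by +6.7 kcal/mol: from 7.6 kcal/mol to 14.3 kcal/mol.

Of its class 154 steps are computed alike: for them that move has a median of +7.6 kcal/mol, and eight of ten lie between +5.4 kcal/mol and +9.5 kcal/mol: this step lies inside that span.

In eight of ten or more of these steps the class's median, added to the barrier at B3LYP-D3(BJ)/def2-SVP, gave the barrier at ωB97M-V/def2-TZVP to within 2.2 kcal/mol: on a next step of the class computed alike allow for that much.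

Held against this step: the sum, 15.2 kcal/mol, lies 0.9 kcal/mol from the barrier at ωB97M-V/def2-TZVP, 14.3 kcal/mol: inside the allowance.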